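The step as drawn: `N#C[C:6](=[CH2:4])[CH-:8][N+:2]#[C:3]c1cc(F)cc(F)c1>>N#C[C:6]1=[CH:8][N:2]=[C:3](c2cc(F)cc(F)c2)[CH2:4]1`. C3 carries the phenyl ring with its two fluorines and is triply bonded to N2, which has the formal plus charge. C8, bonded to N2, has one hydrogen and the formal minus charge. C6 holds the cyano group, and C4 is a methylene end, double-bonded to C6.

As drawn, from left to right, this step is a 1,5-electrocyclisation of a C-vinyl nitrile ylide.

The drawn product has a five-membered ring containing one nitrogen. One bond forms, C3-C4, and none breaks. C3-N2 drops to a double bond, C6-C4 drops to a single bond and C8-C6 rises to a double bond.

Open questions: how long is C3-C4 at the saddle point, and how far has its bond order moved? What do the neighbouring ring bonds look like there? Do the charges on the two closing carbons shift? How high is the climb, and where does the step end?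

The charges are IAO charges and the bond orders are of Wiberg's kind, in the IAO basis, at B3LYP-D3(BJ)/def2-SVP. The calculation has C3-C4 at 2.46 Å at the transition state, against C3-C4 at 1.51 Å at the product end of the path. The optimised saddle point shows a C3-C4 bond order of 0.32 at the transition state, and C3-C4 has made 24% of its change in bond order. The saddle point is early, and the path runs in one stage.

Around the ring, the bonds drawn as changing show a C3-N2 bond order of 1.87 at the transition state, a C6-C4 bond order of 1.51 and a C8-C6 bond order of 1.27. C8-N2 is drawn single on both sides, and the calculation has a C8-N2 bond order of 1.42.

Now the two closing carbons. The aryl-bearing end goes through -0.02 e on C3 at the reactant end of the path, then 0.05 e on C3 at the transition state. The methylene end shows -0.27 e on C4 at the reactant end of the path, then -0.30 e on C4 at the transition state.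

On to the energy. The level is ωB97M-V/def2-TZVP//B3LYP-D3(BJ)/def2-SVP in the gas phase, the energies are given in electronic energy with zero-point energy and a barrier is counted from the minimum at the reactant end of the path, unless something else is named. The climb comes out as a barrier of 8.6 kcal/mol in electronic energy with zero-point energy above the minimum at the reactant end of the path at ωB97M-V/def2-TZVP//B3LYP-D3(BJ)/def2-SVP in the gas phase. The step closes with a reaction energy that comes to -51.9 kcal/mol in electronic energy with zero-point energy between the minima at the two ends of the path at ωB97M-V/def2-TZVP//B3LYP-D3(BJ)/def2-SVP in the gas phase.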